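In the reaction as drawn, `C[C:9]1(C)[S:6][CH:4]=[CH:8][CH:1]=[C:3]1c1ccccc1>>C[C:9](C)=[C:3](c1ccccc1)/[CH:1]=[CH:8]\[CH:4]=[S:6]`, two methyl groups sit on C9 and a phenyl group on its ring neighbour C3, while C4, the other carbon bonded to sulfur, carries one hydrogen. The step drawn here, read from left to right, is a six-electron ring opening of a 2H-thiopyran, in which the bond from sulfur to the saturated ring carbon breaks, to an open-chain thiocarbonyl compound with a cis middle double bond. The reactant is a six-membered ring of five carbons and one sulfur atom, S6, bonded to C9 and C4. Its two carbon-carbon double bonds, C8-C4 and C3-C1, are linked by the single bond C1-C8, each of C1 and C8 carrying one hydrogen, and C9 is the one ring carbon with no double bond. The product is a chain of those six atoms, with S6 at one end and C9 at the other. No new bond joins two atoms that were unbonded in the reactant; S6-C9 is the one bond lost. S6-C4 rises to a double bond, and S6 is left with C4 as its only partner. C9-C3 rises to a double bond, one with no hydrogen on either carbon. C1-C8 rises to a double bond. C3-C1 and C8-C4 each drop to a single bond. The geometries come from B3LYP-D3(BJ)/def2-SVP and stay the same at both levels; a reaction energy is the difference between the reactant and the product, each at its lowest located minimum; the energies are electronic, in the gas phase. From B3LYP-D3(BJ)/def2-SVP to ωB97M-V/def2-TZVP this step's reaction energy goes from 15.5 kcal/mol to 19.1 kcal/mol: a shift of +3.6 kcal/mol. In this class, with 290 steps counted, the same change of level shifts the reaction energy by +5.6 kcal/mol in the median, by +3.8 kcal/mol to +7.0 kcal/mol in eight of ten; this step is among those counted and lies under that span. As to a further step of the class, add 5.6 kcal/mol to its reaction energy at B3LYP-D3(BJ)/def2-SVP to estimate the one at ωB97M-V/def2-TZVP, usually to within 1.8 kcal/mol (how far the span above reaches from its median); the margin is on the shift between the two levels alone, not on how accurate either level is. This step by the rule: 15.5 kcal/mol plus 5.6 kcal/mol comes to 21.1 kcal/mol, where ωB97M-V/def2-TZVP gives 19.1 kcal/mol, 2.0 kcal/mol away, outside the margin.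

How often such an estimate holds was counted on some computed cases of the class; for further cases it may hold less often.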